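I start from the drawing: `C[C:7](C#N)=[N+:5]=[N-:3].CCC[C:6]#[N:4]>>CCC[C:6]1=[N:4][N:3]=[N:5][C@@:7]1(C)C#N`. Two bonds have to form, C7-C6 and N3-N4. Nothing has to break outright. C7-N5 drops to a single bond. C6-N4 goes from triple to double as drawn.

As drawn, from left to right, this step is a 1,3-dipolar cycloaddition of a diazo compound to a cyano group. Partner A is `C[C:7](C#N)=[N+:5]=[N-:3]`, which bears N3, N5 and C7, and partner B is `CCC[C:6]#[N:4]`, which bears N4 and C6.

I look at the carbons next. C7 carries a methyl group and a cyano group. C6 carries a propyl chain. The new ring holds five atoms: C7, C6, N4, N3 and N5. Now I have my questions. How long are the two contacts at the saddle point? How far has each bond come there? Which partner gives electrons? What does it cost to bend each one into shape? How high is the climb, and where does it end?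

I take the contacts now. The optimised structure has lengths of 2.01 Å for C7-C6 and 2.16 Å for N3-N4 at the transition state. I set the end of the path beside them, with a C7-C6 distance of 1.52 Å at the product end of the path and an N3-N4 distance of 1.45 Å.

Next I need a measure of progress. By bond order is meant the Wiberg bond order in the IAO basis, by charge the IAO charge, at B3LYP-D3(BJ)/def2-SVP. C7-C6 has covered 45% of the way to its product bond order at the transition state, and N3-N4 has covered 33% of the way to its product bond order. On average the two forming bonds stand at 39% of their change in bond order. And the bonds that give up order? I find a bond order of 1.09 for C7-N5, a bond order of 2.44 for C6-N4 and a bond order of 2.35 for N5-N3. Where does that place the saddle point? The saddle point is early. Does the path stop anywhere on the way? The path has a single stage.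

On to the electrons. Which way does charge move? Partner A has given up 0.11 e of charge at the transition state, and partner B has taken up 0.11 e of charge at the transition state. And the frontier orbitals? The gap from the HOMO of partner B to the LUMO of partner A at B3LYP-D3(BJ)/def2-SVP, 6.5 eV, is smaller than the gap from the HOMO of partner A to the LUMO of partner B at B3LYP-D3(BJ)/def2-SVP, 7.2 eV.

Now I turn to energy. Unless something else is named, barriers are counted from the separated molecules and given in electronic energy, in the gas phase, at ωB97M-V/def2-TZVP//B3LYP-D3(BJ)/def2-SVP. How high is the climb? The calculation gives a barrier of 23.9 kcal/mol in electronic energy above the separated molecules at ωB97M-V/def2-TZVP//B3LYP-D3(BJ)/def2-SVP in the gas phase. What does the bending cost? The electronic distortion energy of partner B at B3LYP-D3(BJ)/def2-SVP in the gas phase, 13.2 kcal/mol, is smaller than that of partner A, 27.0 kcal/mol. I want the whole balance as well. In the calculation, the 27.0 kcal/mol of electronic energy to distort partner A, the 13.2 kcal/mol of electronic energy to distort partner B and the electronic interaction energy of -19.2 kcal/mol between them add up to the barrier of 21.0 kcal/mol in electronic energy above the separated molecules at B3LYP-D3(BJ)/def2-SVP in the gas phase.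

One question remains. Where does the step end? The computed answer is a -9.0 kcal/mol reaction energy in electronic energy between the separate, relaxed molecules of the two sides at ωB97M-V/def2-TZVP//B3LYP-D3(BJ)/def2-SVP in the gas phase.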